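`C=[C:8]=[CH2:5].C[C-:7]=[N+:1]=[O:2]`

Five atoms make up the ring in which the bonds change at the saddle point: C5 and C8 of `C=C=C`, and C7, N1 and O2 of `C[C-]=[N+]=O`. Written with labels, the step is `C=[C:8]=[CH2:5].C[C-:7]=[N+:1]=[O:2]>>C=[C:8]1[O:2][N:1]=[C:7](C)[CH2:5]1`. Two bonds form: C5-C7 is a new bond between the methylene end of the allene and the carbon that bears the methyl group, and C8-O2 is a new bond between the central allene carbon and the oxygen. C5-C8 drops to a single bond, as does O2-N1. The second double bond at C8 takes no part and stays outside the ring of the product `C=C1CC(C)=NO1`.

The structures say which bonds change; they are silent on the height of the barrier. How high is it at the level at which the stationary points were optimised? How does the number move when the dispersion term is left out, and how does it move at a second level with another basis set? As a convention for what comes next, barriers are counted from the separated molecules; unless something else is named they are given in electronic energy, in the gas phase, at B3LYP-D3(BJ)/def2-SVP.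

For this cycloaddition the calculation finds a barrier in electronic energy above the separated molecules at B3LYP-D3(BJ)/def2-SVP in the gas phase that comes to 12.6 kcal/mol. Nothing was optimised anew for the two values that come next. Removing the dispersion correction leaves a barrier in electronic energy above the separated molecules at B3LYP/def2-SVP//B3LYP-D3(BJ)/def2-SVP in the gas phase that comes to 17.4 kcal/mol. Seen from the corrected side, at B3LYP-D3(BJ)/def2-SVP, in electronic energy, the D3(BJ) dispersion term lowers the barrier, counted from the separated molecules, by 4.8 kcal/mol. The remaining level yields a barrier in electronic energy above the separated molecules at ωB97M-V/def2-TZVP//B3LYP-D3(BJ)/def2-SVP in the gas phase that comes to 16.5 kcal/mol. Set against the geometry's own level, going from B3LYP-D3(BJ)/def2-SVP to ωB97M-V/def2-TZVP//B3LYP-D3(BJ)/def2-SVP, in electronic energy in the gas phase, raises the barrier, counted from the separated molecules, by 3.9 kcal/mol.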